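`C/[N+:1](C(N)=O)=[C-:4]/O.[H][H]`

Look at the bonds that have to be made and broken. C4-Ha forms, C4-Hb forms, and Ha-Hb breaks. That is the whole list you can read off the drawing.

Now the molecules. The first is `C/[N+:1](C(N)=O)=[C-:4]/O`. In it C4 carries a formal negative charge and a hydroxyl group, and it is drawn with a double bond to N1, which carries the formal positive charge, a methyl group and the carbonyl carbon of the amide group. The second is `[H][H]`. The product is `C[N:1](C(N)=O)[CH2:4]O`. What has happened to C4? It now holds both hydrogen atoms, the formal charges are gone, and C4-N1 drops to a single bond.

Which atoms take part at the saddle point? C4, Ha and Hb, and there they form a ring of three atoms. One carbon atom takes up both ends of the hydrogen molecule in the same step.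

How high is the climb, and how much does its value move when the level of theory is changed while the geometries stay as they are? You need a convention before any energy is named: barriers are counted from the separated molecules; unless something else is named they are given in electronic energy, in the gas phase, at B3LYP-D3(BJ)/def2-SVP. With that settled, the barrier in electronic energy above the separated molecules in the gas phase, always with the saddle point and the minima on both sides as optimised at B3LYP-D3(BJ)/def2-SVP, comes to 25.5 kcal/mol at B3LYP-D3(BJ)/def2-SVP, 27.6 kcal/mol at B3LYP/def2-SVP, 35.6 kcal/mol at M06-2X/def2-TZVP and 34.6 kcal/mol at ωB97M-V/def2-TZVP.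

Go through the other three levels one by one and set each against the level of the geometries. Take away the dispersion term and keep all else: in electronic energy in the gas phase, the change from B3LYP-D3(BJ)/def2-SVP to B3LYP/def2-SVP//B3LYP-D3(BJ)/def2-SVP raises the barrier, counted from the separated molecules, by 2.1 kcal/mol. Next comes the first of the two levels with the other basis set: in electronic energy in the gas phase, the change from B3LYP-D3(BJ)/def2-SVP to M06-2X/def2-TZVP//B3LYP-D3(BJ)/def2-SVP raises the barrier, counted from the separated molecules, by 10.0 kcal/mol. What about the remaining one? There, in electronic energy in the gas phase, the change from B3LYP-D3(BJ)/def2-SVP to ωB97M-V/def2-TZVP//B3LYP-D3(BJ)/def2-SVP raises the barrier, counted from the separated molecules, by 9.0 kcal/mol.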